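A: Which bonds change when this nitrile oxide meets the chloroquinone, and how high is the barrier?

B: Begin with the ring of atoms in which the bonds change: in the reaction `Cl[C:3]#[N+:1][O-:5].O=C1C=C(Cl)C(=O)[CH:9]=[CH:2]1>>O=C1C=C(Cl)C(=O)[C@@H:9]2[C:3](Cl)=[N:1][O:5][C@H:2]12`, the reacting atoms at the saddle point form a ring of five, C3, N1, O5, C2 and C9. Let us walk around it slowly. Take the first partner, `[O-:5][N+:1]#[C:3]Cl`. It is a short chain: a chlorine on C3, C3 triply bonded to N1, and N1 singly bonded to O5. The two ends of that chain, C3 and O5, are the atoms that carry a new bond in the product.

Now the second partner, `O=C1[CH:2]=[CH:9]C(=O)C(Cl)=C1`. It is a six-membered ring with two carbonyl groups and two carbon-carbon double bonds. One of those double bonds carries the chlorine, and the other, C9-C2, has a hydrogen on each carbon. Look at the product: the chlorinated double bond is still there as drawn, so the reaction happens at C9-C2.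

Next, match the ends. Two bonds form in this step: C3-C9 and O5-C2. The carbonyl groups tell you which carbon is which. C9 is joined to the carbonyl carbon whose other ring neighbour carries the chlorine, and C2 is joined to the carbonyl carbon whose other ring neighbour carries a hydrogen.

Now the bonds already present. C3-N1 drops to a double bond, and C3 keeps its chlorine. C9-C2 drops to a single bond, and C9 and C2 each keep their hydrogen. O5 is drawn singly bonded to N1 on both sides of the arrow. In the product, C9 and C2 belong to the old six-membered ring and also to the new ring, which holds C3, N1 and O5 as well. Both carbonyl groups and the chlorinated double bond stand untouched as drawn.

Energies are electronic, at B3LYP-D3(BJ)/def2-SVP; the barrier is counted from the complex of the two partners; each number in a solvent rests on single points at the gas-phase geometries and is set against the gas phase; 0.5 kcal/mol or less counts as about the same. For the passage through this saddle point the calculation gives a barrier of 9.5 kcal/mol in the gas phase. In the conductor-like model acetonitrile raises the barrier by 0.1 kcal/mol and toluene raises it by 0.1 kcal/mol: both count as about the same as in the gas phase. In SMD acetonitrile lowers the barrier by 0.1 kcal/mol and toluene raises it by 0.2 kcal/mol: both count as about the same as in the gas phase. Which of the two continuum models is used, the conductor-like one or SMD, moves the barrier by no more than 0.5 kcal/mol for either solvent. Charges are IAO charges. The labelled atoms are, as drawn, C3, N1 and O5 of the nitrile oxide and the two ring carbons C9 and C2 of the quinone, and at them C3-C9 and O5-C2 form, C3-N1 drops to a double bond and C9-C2 drops to a single bond. At the transition state the labelled atoms bear 0.19 e less charge, signs aside, than at the reactant end of the path. Of every 100 steps computed alike whose labelled atoms bear over 0.10 e less charge, signs aside, at the transition state, acetonitrile in the conductor-like model lowers the barrier in 30, leaves it about the same in 35 and raises it in 35: this step is one of the 35 with about the same barrier; in SMD acetonitrile leaves this step's barrier about the same.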